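Notes to self on this step: `O=[C:1]1[CH:9]=[C:7](c2ccccc2)[C@H:3]1Br>>O=[C:1]=[CH:9]/[C:7](c1ccccc1)=[CH:3]\Br`.

Bonds to account for, by label. C1-C3 breaks. C1-C9 rises to a double bond. C7-C3 rises to a double bond. C9-C7 drops to a single bond. No bond forms between atoms that stand apart on the left.

As drawn, from left to right, this step is an electrocyclic ring opening of a cyclobutenone to a vinylketene.

Reading the left side: the reactant is a four-membered ring. Going round it from the carbonyl carbon, C1 carries the oxygen, C9 carries one hydrogen, C7 carries the phenyl group, and C3 carries bromine and one hydrogen. The one double bond between ring carbons is C9-C7. C3 is a stereocentre as drawn.

Reading the right side: the ring is gone, and what remains is a chain of four carbons, in the order C1, C9, C7, C3. The oxygen stays on C1, the phenyl group stays on C7, and the bromine stays on C3. C1 now has double bonds on both sides, one to the oxygen and one to C9. None of the bonds to the oxygen, the bromine or the phenyl group changes as drawn.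

So the open things, for future me: where on the path does the transition state lie, in how many stages do these four bonds change, how high does the climb go, and where does the product end stand relative to the reactant end?

Conventions come before any numbers. What follows is electronic energy at B3LYP-D3(BJ)/def2-SVP in the gas phase wherever nothing else is named, with each barrier counted from the minimum at the reactant end of the path. The charges are IAO charges and the bond orders are of Wiberg's kind, in the IAO basis.

Now along the path, with the eye on the ring bond that has to break, C1-C3. In the calculation, at 27% of the stretch of the path in which the bonds change the electronic energy at B3LYP-D3(BJ)/def2-SVP in the gas phase is 23.1 kcal/mol above the minimum at the reactant end of the path, with C1-C3 at 1.89 Å (bond order 0.69).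

The next thing to look for is where this bond reaches the middle of its change. C1-C3 reaches half of its change at 49% of the stretch of the path in which the bonds change.

Now all the bond changes as a whole: how many stages do they take? Along the path the bonds change in one stage.

And the transition state, where does it lie? The transition state comes at 58% of the stretch of the path in which the bonds change. Judged by how far the bond changes have come, the transition state is late.

Look at the same ring bond again at the top of the climb. Then, on the computed path, at 58% of the stretch of the path in which the bonds change the electronic energy at B3LYP-D3(BJ)/def2-SVP in the gas phase is 31.8 kcal/mol above the minimum at the reactant end of the path, with C1-C3 at 2.17 Å (bond order 0.38).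

The point at 58% of that stretch is not the path's end: its energy stands 30.5 kcal/mol above the minimum at the product end of the path. The step has a reaction energy in electronic energy between the minima at the two ends of the path at B3LYP-D3(BJ)/def2-SVP in the gas phase that comes to 1.3 kcal/mol.

How high is the climb, counted as a barrier? The calculation gives a barrier of 31.8 kcal/mol in electronic energy above the minimum at the reactant end of the path at B3LYP-D3(BJ)/def2-SVP in the gas phase, right beside a barrier of 34.0 kcal/mol in electronic energy above the minimum at the reactant end of the path at ωB97M-V/def2-TZVP//B3LYP-D3(BJ)/def2-SVP in the gas phase.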